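Bonds to make and break in `Fc1c(F)c(F)c([C:4]2=[CH:8][C@@H:5]([B:2]3OCCO3)[CH:3]=[CH:9]2)c(F)c1F>>Fc1c(F)c(F)c([C:4]2=[CH:9][C@H:3]([B:2]3OCCO3)[CH:5]=[CH:8]2)c(F)c1F`: B2-C3 forms and B2-C5 breaks. The boron atom sits in a five-membered ring with two oxygens and two carbons, and it starts on C5, the one saturated carbon of the carbon ring made of C3, C4, C5, C8 and C9. C3 is a ring neighbour of C5, so boron travels to the next ring carbon. C4 carries the pentafluorophenyl ring on both sides of the arrow. On the left the double bonds are C4-C8 and C3-C9; on the right they are C5-C8 and C9-C4. So C5-C8 rises to a double bond, C9-C4 rises to a double bond, C3-C9 drops to a single bond and C4-C8 drops to a single bond.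

As drawn, from left to right, this step is a [1,5]-sigmatropic shift of a boryl group around a cyclopentadiene ring. The two sides of this step are mirror images of one molecule, which a drawing without stereo marks does not show: the step is degenerate.

Note for later me: the saddle point and the minima on both sides were optimised at B3LYP-D3(BJ)/def2-SVP, and every other level below is a single point on those structures. Open questions: how high is the saddle point above the reactant, how far does that number differ from one level to another, and what does each level give for the reaction energy?

Unless something else is named, an energy here is an electronic energy at B3LYP-D3(BJ)/def2-SVP in the gas phase and a barrier is counted from the reactant at its lowest located minimum. The calculation gives the boron shift a barrier that comes to 13.0 kcal/mol above the reactant at its lowest located minimum, in electronic energy at B3LYP-D3(BJ)/def2-SVP in the gas phase. The two ends of the step come with a 0.0 kcal/mol reaction energy between the reactant and the product, each at its lowest located minimum, in electronic energy at B3LYP-D3(BJ)/def2-SVP in the gas phase.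

Now the single points, one level after another. The opening one assigns the step a barrier that comes to 11.0 kcal/mol above the reactant at its lowest located minimum, in electronic energy at M06-2X/6-31G(d)//B3LYP-D3(BJ)/def2-SVP in the gas phase, alongside a 0.0 kcal/mol reaction energy between the reactant and the product, each at its lowest located minimum, in electronic energy at M06-2X/6-31G(d)//B3LYP-D3(BJ)/def2-SVP in the gas phase. Set against B3LYP-D3(BJ)/def2-SVP, M06-2X/6-31G(d)//B3LYP-D3(BJ)/def2-SVP lowers the barrier, counted from the reactant at its lowest located minimum, by 2.0 kcal/mol; both barriers are in electronic energy in the gas phase.

The next single point brings a barrier that comes to 9.6 kcal/mol above the reactant at its lowest located minimum, in electronic energy at PBE0-D3(BJ)/def2-SVP//B3LYP-D3(BJ)/def2-SVP in the gas phase, alongside a 0.0 kcal/mol reaction energy between the reactant and the product, each at its lowest located minimum, in electronic energy at PBE0-D3(BJ)/def2-SVP//B3LYP-D3(BJ)/def2-SVP in the gas phase. Set against B3LYP-D3(BJ)/def2-SVP, PBE0-D3(BJ)/def2-SVP//B3LYP-D3(BJ)/def2-SVP lowers the barrier, counted from the reactant at its lowest located minimum, by 3.4 kcal/mol; both barriers are in electronic energy in the gas phase.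

The two levels after that share a functional and differ in basis set. One of the pair comes with a barrier that comes to 12.4 kcal/mol above the reactant at its lowest located minimum, in electronic energy at ωB97X-D/def2-SVP//B3LYP-D3(BJ)/def2-SVP in the gas phase, alongside a 0.0 kcal/mol reaction energy between the reactant and the product, each at its lowest located minimum, in electronic energy at ωB97X-D/def2-SVP//B3LYP-D3(BJ)/def2-SVP in the gas phase. Set against B3LYP-D3(BJ)/def2-SVP, ωB97X-D/def2-SVP//B3LYP-D3(BJ)/def2-SVP moves the barrier, counted from the reactant at its lowest located minimum, by 0.6 kcal/mol: the two values count as about the same; both barriers are in electronic energy in the gas phase. The other comes with a barrier that comes to 13.7 kcal/mol above the reactant at its lowest located minimum, in electronic energy at ωB97X-D/def2-TZVP//B3LYP-D3(BJ)/def2-SVP in the gas phase, alongside a 0.0 kcal/mol reaction energy between the reactant and the product, each at its lowest located minimum, in electronic energy at ωB97X-D/def2-TZVP//B3LYP-D3(BJ)/def2-SVP in the gas phase. Set against B3LYP-D3(BJ)/def2-SVP, ωB97X-D/def2-TZVP//B3LYP-D3(BJ)/def2-SVP moves the barrier, counted from the reactant at its lowest located minimum, by 0.7 kcal/mol: the two values count as about the same; both barriers are in electronic energy in the gas phase.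

The final single point in these notes brings a barrier that comes to 13.1 kcal/mol above the reactant at its lowest located minimum, in electronic energy at ωB97M-V/def2-TZVP//B3LYP-D3(BJ)/def2-SVP in the gas phase, alongside a 0.0 kcal/mol reaction energy between the reactant and the product, each at its lowest located minimum, in electronic energy at ωB97M-V/def2-TZVP//B3LYP-D3(BJ)/def2-SVP in the gas phase. Set against B3LYP-D3(BJ)/def2-SVP, ωB97M-V/def2-TZVP//B3LYP-D3(BJ)/def2-SVP moves the barrier, counted from the reactant at its lowest located minimum, by 0.1 kcal/mol: the two values count as about the same; both barriers are in electronic energy in the gas phase.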